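`CO/[C:9]([CH3:3])=[CH:7]/[CH:1]=[CH:2]\C=C\C(F)(F)F`

Notes to self, so I can rebuild this one later. C9 carries a methoxy group and the methyl carbon C3, which holds H3. C9 is double-bonded to C7, C7 is joined to C1, and C1 is double-bonded to C2. C2 carries a vinyl group with a trifluoromethyl group at its far end. The reaction as drawn: `CO/[C:9]([CH3:3])=[CH:7]/[CH:1]=[CH:2]\C=C\C(F)(F)F>>CO[C:9](=[CH2:3])/[CH:7]=[CH:1]\[CH2:2]/C=C/C(F)(F)F`. As drawn, from left to right, this step is a [1,5]-sigmatropic hydrogen shift.

H3 moves from C3 to C2: H3-C3 breaks and H3-C2 forms. Along the chain, C3-C9 rises to a double bond, C7-C1 rises to a double bond, C9-C7 drops to a single bond, and C1-C2 drops to a single bond.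

From the structures the forecaster reasoned that the methoxy group would feed electron density into the chain. The forecaster expected the vinyl group on C2 to act as an acceptor at the receiving end, and this push-pull pairing should ease the shift. The forecaster still judged that the shift should stay intrinsically demanding. The forecaster expected the product to lie above the reactant. It reasoned that the conjugated triene would be cut at the saturated C2, and that a trisubstituted alkene would give way to a terminal methylene. It thought both losses should cost energy. It reasoned that the remaining conjugation at the enol ether would offset part of that cost.

Now the energies. The level is ωB97M-V/def2-TZVP//B3LYP-D3(BJ)/def2-SVP in the gas phase and the energies are given in electronic energy, unless something else is named; a barrier is counted from the reactant at its lowest located minimum. Electronic energy comes first, and the calculation gives a barrier of 44.6 kcal/mol in electronic energy above the reactant at its lowest located minimum at ωB97M-V/def2-TZVP//B3LYP-D3(BJ)/def2-SVP in the gas phase. On the height of this climb: the blind forecast of 32.0 kcal/mol for the barrier in electronic energy above the reactant at its lowest located minimum at ωB97M-V/def2-TZVP//B3LYP-D3(BJ)/def2-SVP in the gas phase came out 12.6 kcal/mol too low.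

Next I go through the kinds of energy, one at a time. Zero-point energy brings a barrier of 41.4 kcal/mol in electronic energy with zero-point energy above the reactant at its lowest located minimum at ωB97M-V/def2-TZVP//B3LYP-D3(BJ)/def2-SVP in the gas phase. The enthalpy of activation is the heat content of the saddle point minus that of the reactant, with zero-point and thermal terms included. Enthalpy comes to a barrier of 40.6 kcal/mol in enthalpy above the reactant at its lowest located minimum at ωB97M-V/def2-TZVP//B3LYP-D3(BJ)/def2-SVP in the gas phase. Free energy then has a barrier of 43.0 kcal/mol in free energy (harmonic, 1 atm) above the reactant at its lowest located minimum at ωB97M-V/def2-TZVP//B3LYP-D3(BJ)/def2-SVP in the gas phase. Treating the low modes after Grimme gives a barrier of 42.5 kcal/mol in free energy (low modes after Grimme, 1 atm) above the reactant at its lowest located minimum at ωB97M-V/def2-TZVP//B3LYP-D3(BJ)/def2-SVP in the gas phase. The standard state is the remaining switch: the harmonic count has a barrier of 43.0 kcal/mol in free energy (harmonic, 1 M) above the reactant at its lowest located minimum at ωB97M-V/def2-TZVP//B3LYP-D3(BJ)/def2-SVP in the gas phase, and the Grimme count has a barrier of 42.5 kcal/mol in free energy (low modes after Grimme, 1 M) above the reactant at its lowest located minimum at ωB97M-V/def2-TZVP//B3LYP-D3(BJ)/def2-SVP in the gas phase.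

Then the starting point of the count. The minimum at the reactant end of the path is a zero of its own, and from there the calculation finds a barrier of 35.2 kcal/mol in electronic energy above the minimum at the reactant end of the path at ωB97M-V/def2-TZVP//B3LYP-D3(BJ)/def2-SVP in the gas phase.

Last, where the step leads. The step ends with a reaction energy of 7.5 kcal/mol in electronic energy between the separate, relaxed molecules of the two sides at ωB97M-V/def2-TZVP//B3LYP-D3(BJ)/def2-SVP in the gas phase. The blind forecast of 6.0 kcal/mol for the reaction energy in electronic energy between the separate, relaxed molecules of the two sides at ωB97M-V/def2-TZVP//B3LYP-D3(BJ)/def2-SVP in the gas phase came out 1.5 kcal/mol too low, which counts as a hit. The path ends have a reaction energy of -1.4 kcal/mol in electronic energy between the minima at the two ends of the path at ωB97M-V/def2-TZVP//B3LYP-D3(BJ)/def2-SVP in the gas phase. The same minima come to a reaction energy of 2.9 kcal/mol in electronic energy between the minima at the two ends of the path at B3LYP-D3(BJ)/def2-SVP in the gas phase.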